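What could be seen in advance were the two structures and the list of changing bonds. The reactant `C=[C:9]=[N:8][C:4](N)=[C:5](C)C` holds a chain of four reacting atoms, from the cumulated carbon C9 through N8 and C4 to C5. C4 bears an amino group, C5 two methyl groups, and C9 a terminal methylene. In the product `C=[C:9]1[N:8]=[C:4](N)[C:5]1(C)C` the chain has become a ring of four atoms. The new bond C5-C9 forms. C4-C5 drops to a single bond. C4-N8 rises to a double bond. N8-C9 drops to a single bond. The methylene group stays outside the ring on C9.

From these structures the forecaster reasoned that the amino group on C4 should make C5 the nucleophilic end, and that the central carbon of the cumulated unit should be the electrophilic target. Such polarization was expected to take the barrier below that of an unpolarized hydrocarbon closure, while the building of a small ring and the bending required at C9 were expected to give part of that back. For the geometry, the forecaster expected a moderately late saddle point and placed the new bond toward the short side of the range it held typical for closures of this kind.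

How close are the two termini at the saddle point? At B3LYP-D3(BJ)/def2-SVP in the gas phase, the optimized structure shows a C5-C9 distance of 2.18 Å at the transition state, to be set beside a C5-C9 distance of 1.54 Å at the product end of the path. On this distance, the blind forecast of 2.15 Å for C5-C9 at the transition state came out 0.03 Å too short, which counts as a hit. Judged by bond order, C5-C9 has come 40% of the way from its reactant to its product Wiberg bond order, and at this level the transition state is early. By this measure, it lies earlier than the moderately late saddle point the forecaster expected. Does charge move between the termini on the way? The analysis gives an IAO charge of -0.06 e on C5 at the reactant end of the path and an IAO charge of -0.08 e on C5 at the transition state. The energy question comes next, and this level of theory gives a barrier of 29.7 kcal/mol in electronic energy above the minimum at the reactant end of the path, followed by a reaction energy of -10.8 kcal/mol in electronic energy. As for the height, the forecast of 27.0 kcal/mol for the barrier in electronic energy came out 2.7 kcal/mol too low.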